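Bonds to make and break, by label, for this one: `CC(=O)[C:6]#[N+:5][N-:2]C.CCC[C:7]#[N:3]>>CCC[c:7]1[n:2](C)[n:5][c:6](C(C)=O)[n:3]1`. Two molecules go in. One is a three-atom chain: C6 triple-bonded to N5, N5 singly bonded to N2, with the formal plus charge on N5 and the formal minus charge on N2. The other is butanenitrile, a plain cyano group, C7 triple-bonded to N3. Groups as drawn: an acetyl group sits on C6, joined through its carbonyl carbon; a methyl group sits on N2; a propyl chain sits on C7; N3 has no substituent, only its bond to C7. The ends of the chain meet the ends of the cyano group: C6-N3 forms and N2-C7 forms, two new sigma bonds in the same step. Nothing breaks outright: C6-N5 and N3-C7, triple in the reactants, each end up as bonds of the new ring. That ring has five atoms, three nitrogens and two carbons, and the formal charges are gone. N3 now links C6 and C7, and N2 now carries C7 beside its methyl group and N5.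

The numbers of 55 reactions of our own computing, each, as drawn, a 1,3-dipolar cycloaddition of a nitrile imine to a nitrile, stand together on a card (a summary in numbers, counted over reactions of one class) of this reaction's class; they all pair a nitrile imine with a nitrile whose cyano group stands on a saturated carbon or an aromatic ring, a cyanoformate ester, a carbamoyl cyanide, a sulfonyl cyanide, or an N,N-disubstituted cyanamide. A barrier counts from the separated molecules; all energies are electronic, at ωB97M-V/def2-TZVP//B3LYP-D3(BJ)/def2-SVP in the gas phase. Half of the card's barriers lie under 5.7 kcal/mol, half over it; the middle eight tenths reach from 2.1 kcal/mol to 8.5 kcal/mol. Estimating each member by the median of all the others gives a mean absolute error of 2.3 kcal/mol, and 47% of the members come out within two kcal/mol. Made without this reaction, the estimate is 5.6 kcal/mol. Computed, this reaction's barrier comes to 7.4 kcal/mol. The range of eight in ten of the card's barriers has this one inside it. The estimate missed by 1.8 kcal/mol, too low; that is smaller than the card's mean error of 2.3 kcal/mol. At the saddle point, C6-N3 measures 1.96 Å to 2.38 Å in eight of ten of the card's reactions, 2.11 Å by the card's estimate and 2.07 Å in the calculation; N2-C7 measures 2.14 Å to 2.70 Å in eight of ten of the card's reactions, 2.34 Å by the card's estimate and 2.41 Å in the calculation. Which of the two forming bonds is the longer, the estimate has right: N2-C7.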